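`C[C:9](=O)/[C:7]([OH:5])=[C:4](\C)N`

Which bonds between C4, C7 and C9 have to be made and broken in `C[C:9](=O)/[C:7]([OH:5])=[C:4](\C)N>>[H]/[O+:5]=[C-:7]\[C:4](C)(N)[C:9](C)=O`? A carbon-carbon bond forms, a carbon-carbon bond breaks, a carbon-oxygen single bond becomes a double bond and a carbon-carbon double bond becomes a single bond: this step and the other members of its class, steps that start from one molecule, taken from a public data set and computed anew, share this pattern of bonds. Of a structure only the changing bonds, and which of them have an atom in common, decide on membership; 10 non-hydrogen atoms is the largest member's size. Take the reactant atom by atom, and you have the answer. C9 is a carbonyl carbon: it carries a methyl group, a double bond to oxygen and a bond to C7. C7 bears the hydroxyl group through O5 and stands in a double bond to C4. And C4? It carries a methyl group and an amino group, so the carbon-carbon double bond has a hydroxyl group at one end and an amino group at the other. What has to happen? The acetyl group, built on C9, passes from C7 to C4: C9-C4 forms, C7-C9 breaks, C7-C4 drops to a single bond and C7-O5 rises to a double bond. At the saddle point, C4, C7 and C9 form a three-membered ring, and O5 lies outside it. What do you find new in the product? C4 is now a saturated carbon carrying the acetyl group, while C7 has two neighbours, C4 and O5, with a formal negative charge on C7 and a formal positive charge on O5, which carries the hydrogen. On geometries from B3LYP-D3(BJ)/def2-SVP throughout: electronic energies in the gas phase, with barriers from the minimum at the reactant end of the path. Between B3LYP/def2-SVP and B3LYP-D3(BJ)/def2-SVP this step's barrier moves by -0.9 kcal/mol: from 70.9 kcal/mol to 70.0 kcal/mol. Its class, 73 steps computed alike, has a median of -0.4 kcal/mol for that change, with eight of ten from -0.9 kcal/mol to +0.3 kcal/mol: this step lies at the lower edge of that span. A small median move, -0.4 kcal/mol: the allowance is what to mind; take the barrier at B3LYP/def2-SVP of a next step computed alike and add the median of its class; the barrier at B3LYP-D3(BJ)/def2-SVP should lie within 0.7 kcal/mol of that: the sum lay that near in eight of ten or more of the steps counted. With nothing added this step's barriers at B3LYP/def2-SVP and at B3LYP-D3(BJ)/def2-SVP lie 0.9 kcal/mol apart; the class's median added gives a sum of 70.5 kcal/mol, 0.5 kcal/mol away: within the allowance. The 73 steps counted include this step.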